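Starting from the drawing: `COC(=O)[N-:6][N+:3](C)=[CH2:8].Fc1ccc([C:1]#[CH:2])cc1>>COC(=O)[N:6]1[N:3](C)[CH2:8][C:1](c2ccc(F)cc2)=[CH:2]1`. On one side stands `[CH2:8]=[N+:3](C)[N-:6]C(=O)OC`, where N6 bears the methoxycarbonyl group, N3 bears a methyl group and C8 is a bare methylene end doubly bonded to N3. On the other side stands the alkyne `[CH:2]#[C:1]c1ccc(F)cc1`, with the 4-fluorophenyl ring on C1 and only a hydrogen on C2. C8-C1 forms, N6-C2 forms, C1-C2 drops to a double bond, and C8-N3 drops to a single bond. The second member is `COC(=O)[N-:6][N+:3](C)=[CH2:8].COC[C:1]#[CH:2]>>COC[C:1]1=[CH:2][N:6](C(=O)OC)[N:3](C)[CH2:8]1`. Here the alkyne `[CH:2]#[C:1]COC` has a methoxymethyl group on C1, and everything else stays as drawn. The one change thus sits directly on C1, an atom that gains a new bond.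

The forecaster reasoned that conjugation with the ring would narrow the frontier orbital gap of the alkyne in the 4-fluorophenyl member. It reasoned that the ring would also spread out whatever density collects at C1 as the bond to C8 forms. The forecaster judged that the methoxymethyl group would offer no such conjugation. The forecaster expected the 4-fluorophenyl member to have the lower barrier, and it guessed a definite size for that gap.

Energies are given in electronic energy at ωB97M-V/def2-TZVP//B3LYP-D3(BJ)/def2-SVP in the gas phase and a barrier is counted from the separated molecules, unless something else is named. On the order of the two barriers, the blind forecast that the 4-fluorophenyl member would have the lower barrier does not hold: the barrier in electronic energy above the separated molecules at ωB97M-V/def2-TZVP//B3LYP-D3(BJ)/def2-SVP in the gas phase for the 4-fluorophenyl member, 7.4 kcal/mol, is higher than that for the methoxymethyl member, 4.9 kcal/mol. As for the size of the gap, the blind forecast of 2.5 kcal/mol for the gap by which the 4-fluorophenyl member would lie below the other, both barriers taken in electronic energy above the separated molecules at ωB97M-V/def2-TZVP//B3LYP-D3(BJ)/def2-SVP in the gas phase, came out 5.0 kcal/mol too large. Set side by side in the calculation, the barrier in electronic energy above the separated molecules at ωB97M-V/def2-TZVP//B3LYP-D3(BJ)/def2-SVP in the gas phase of the 4-fluorophenyl member lies 2.5 kcal/mol above that of the methoxymethyl member.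

Now each transition state, bond by bond. Bond orders are Wiberg bond orders in the IAO basis, at B3LYP-D3(BJ)/def2-SVP. The varied group stands on C1. The bond to ask about next is C8-C1. C8-C1 at the transition state of the methoxymethyl member, 2.30 Å, is shorter than that bond at the transition state of the 4-fluorophenyl member, 2.37 Å. At the other end of the alkyne, N6-C2 at the transition state of the 4-fluorophenyl member, 2.13 Å, is shorter than that bond at the transition state of the methoxymethyl member, 2.23 Å. Within each member the two bonds compare directly: at the transition state of the methoxymethyl member, C8-C1 and N6-C2 are about equally far along, and N6-C2 and C8-C1 are about equally far along at the transition state of the 4-fluorophenyl member. Across the pair, the two members are about the same in the mean share of their change in bond order that the two forming bonds have made and the synchronicity, all at the transition state. On the position along the path, the transition state is early in both members. Where the step ends: the reaction energy in electronic energy between the separate, relaxed molecules of the two sides at ωB97M-V/def2-TZVP//B3LYP-D3(BJ)/def2-SVP in the gas phase for the 4-fluorophenyl member, -67.2 kcal/mol, is higher than that for the methoxymethyl member, -69.0 kcal/mol.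

Does the C8-C1 distance at the transition state go along with the barrier here?

In this pair the lower barrier in electronic energy above the separated molecules at ωB97M-V/def2-TZVP//B3LYP-D3(BJ)/def2-SVP in the gas phase goes with the shorter C8-C1 distance at the transition state.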